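I start with the bonds in `COC(=O)CS(=O)(=O)[N:9]=[S@:3](C)[CH2:5][C:4](C)=[CH2:1]>>COC(=O)CS(=O)(=O)[N:9]([CH2:1][C:4](C)=[CH2:5])[S:3]C`: C1-N9 has to form and C5-S3 has to break. I read the rest off the drawing. C1-C4 drops to a single bond. C4-C5 rises to a double bond. So the three-carbon unit stays in one piece and changes its point of attachment: C5 is the end held by sulfur on the left, and C1 is the end held by nitrogen on the right. The methyl group stays on C4. S3 keeps its own methyl group. N9 keeps its sulfonyl group, which carries the methylene and the methyl ester. The nitrogen-sulfur link stays too, drawn double on the left and single on the right.

The step drawn here, read from left to right, is a [2,3] rearrangement of an allyl sulfilimine to an N-allyl sulfenamide.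

That settles what moves. Now I have questions. How high is the saddle point between these two structures? Does that height change when I keep the geometries and swap the level? What happens to it in a continuum medium? And where does the step end?

An energy needs a convention. I fix one here: unless the sentence names something else, read every energy as electronic energy at ωB97M-V/def2-TZVP on geometries from B3LYP-D3(BJ)/def2-SVP in the gas phase and every barrier as measured from the reactant at its lowest located minimum. For the saddle point, the calculation finds a 20.4 kcal/mol barrier in electronic energy above the reactant at its lowest located minimum at ωB97M-V/def2-TZVP//B3LYP-D3(BJ)/def2-SVP in the gas phase. That is the height I carry forward.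

Now the level. I hold the structures as they are and recompute only the energy on them. The barrier in electronic energy above the reactant at its lowest located minimum in the gas phase, always with the saddle point and the minima on both sides as optimised at B3LYP-D3(BJ)/def2-SVP, comes to 8.8 kcal/mol at B3LYP-D3(BJ)/def2-SVP, 15.0 kcal/mol at M06-2X/6-31G(d), 19.7 kcal/mol at M06-2X/def2-TZVP, 17.3 kcal/mol at PBE0-D3(BJ)/def2-TZVP and 20.4 kcal/mol at ωB97M-V/def2-TZVP. Each of these can be set against the level that produced the geometries. I take them one at a time. I begin here: going from B3LYP-D3(BJ)/def2-SVP to M06-2X/6-31G(d)//B3LYP-D3(BJ)/def2-SVP, in electronic energy in the gas phase, raises the barrier, counted from the reactant at its lowest located minimum, by 6.2 kcal/mol. The same functional with the other basis is next: going from B3LYP-D3(BJ)/def2-SVP to M06-2X/def2-TZVP//B3LYP-D3(BJ)/def2-SVP, in electronic energy in the gas phase, raises the barrier, counted from the reactant at its lowest located minimum, by 10.9 kcal/mol. Then I change the functional: going from B3LYP-D3(BJ)/def2-SVP to PBE0-D3(BJ)/def2-TZVP//B3LYP-D3(BJ)/def2-SVP, in electronic energy in the gas phase, raises the barrier, counted from the reactant at its lowest located minimum, by 8.5 kcal/mol.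

The medium is the last thing I vary. Four continuum settings remain, two solvents with two models each. I take one solvent: the barrier, counted from the reactant at its lowest located minimum, rises by 3.8 kcal/mol on the way from the gas phase into a conductor-like polarizable continuum model of acetonitrile, at B3LYP-D3(BJ)/def2-SVP, in electronic energy. Its second model comes next: the barrier, counted from the reactant at its lowest located minimum, rises by 3.3 kcal/mol on the way from the gas phase into the SMD (solvation model based on density) continuum model of acetonitrile, at B3LYP-D3(BJ)/def2-SVP, in electronic energy. I move to the other solvent: the barrier, counted from the reactant at its lowest located minimum, rises by 2.0 kcal/mol on the way from the gas phase into a conductor-like polarizable continuum model of toluene, at B3LYP-D3(BJ)/def2-SVP, in electronic energy. Its second model closes the set: the barrier, counted from the reactant at its lowest located minimum, rises by 1.2 kcal/mol on the way from the gas phase into the SMD (solvation model based on density) continuum model of toluene, at B3LYP-D3(BJ)/def2-SVP, in electronic energy.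

Now the end of the path. I look at the two minima alone. Two levels speak here.

The step shows a reaction energy that comes to -25.5 kcal/mol in electronic energy between the minima at the two ends of the path at B3LYP-D3(BJ)/def2-SVP in the gas phase.

It also shows a reaction energy that comes to -14.8 kcal/mol in electronic energy between the minima at the two ends of the path at ωB97M-V/def2-TZVP//B3LYP-D3(BJ)/def2-SVP in the gas phase.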